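`C[C:4](CC1CC1)([CH3:2])[N+:7](C)(C)[O-:3]`

H2-O3 has to form, and H2-C2 and C4-N7 have to break, in `C[C:4](CC1CC1)([CH3:2])[N+:7](C)(C)[O-:3]>>C[C:4](CC1CC1)=[CH2:2].C[N:7](C)[OH:3]`. As drawn, from left to right, this step is a Cope elimination. The reactant `C[C:4]([CH3:2])(CC1CC1)[N+:7](C)(C)[O-:3]` is an amine oxide with opposite formal charges on neighbouring atoms: N7 is positive and O3 is negative. N7 also carries two methyl groups, and its bond to C4 joins it to a carbon that bears no hydrogen. C4 holds three carbon groups: the methyl carbon C2, which carries H2, another methyl group with no label, and a cyclopropylmethyl group. That group ends in a three-membered carbon ring. H2 passes from C2 to O3 within the one molecule, and N7 parts from C4 with O3 still attached to it. C2-C4 rises to a double bond, which gives the alkene `[CH2:2]=[C:4](C)CC1CC1`, with a terminal methylene at C2 and the methyl and cyclopropylmethyl groups at C4. The other product, `C[N:7](C)[OH:3]`, is a neutral hydroxylamine in which O3 now bears the former H2 and N7 carries no formal charge. Electronic energies in the gas phase, barriers from the reactant at its lowest located minimum; both levels on geometries from B3LYP-D3(BJ)/def2-SVP. 16.0 kcal/mol at B3LYP-D3(BJ)/def2-SVP, 18.2 kcal/mol at B3LYP-D3(BJ)/def2-TZVP: this step's barrier moves by +2.2 kcal/mol between the two. That move has a median of +2.8 kcal/mol in its class (81 steps computed alike) and runs from +1.5 kcal/mol to +3.7 kcal/mol in eight of ten: this step lies inside that span. For a next step computed alike, put the B3LYP-D3(BJ)/def2-TZVP barrier at the B3LYP-D3(BJ)/def2-SVP barrier plus the class's median, allowance 1.3 kcal/mol: of the steps counted, eight of ten or more bear that out. With nothing added this step's barrier at B3LYP-D3(BJ)/def2-SVP lies 2.2 kcal/mol from the one at B3LYP-D3(BJ)/def2-TZVP; the class's median brings it to 18.8 kcal/mol, which is 0.6 kcal/mol off: within the allowance. This step does not belong to the 81 steps counted. B3LYP-D3(BJ)/def2-TZVP puts this step's barrier too low: on the same geometries ωB97M-V/def2-TZVP gives 26.2 kcal/mol.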